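Read the drawing for what sits at the reacting atoms: `CC(C)/[CH:5]=[S+:2]/[O-:3].C/[CH:4]=[CH:9]/c1ccoc1>>CC(C)[C@H:5]1[S:2][O:3][C@@H:9](c2ccoc2)[C@@H:4]1C`. The step drawn here, read from left to right, is a 1,3-dipolar cycloaddition of a sulfine (a thiocarbonyl oxide) to an alkene. This sulfine has two forms, and this step starts from the one with the larger group on carbon across from the oxygen; its barrier and reaction energy count from that form alone. In the sulfine, C5 carries an isopropyl group and one hydrogen and is double-bonded to S2, which also holds O3; S2 bears the formal plus charge and O3 the formal minus. In the alkene, C4 carries a methyl group and one hydrogen, and C9 carries one hydrogen and a furan ring, bound through the carbon beta to the ring oxygen. The methyl group and the furan ring stand trans across the C4-C9 double bond. Two bonds form, both between the molecules: C5-C4 joins the sulfine carbon to the methyl-bearing alkene carbon, and O3-C9 joins the sulfine oxygen to the furan-bearing alkene carbon. In the same step C5-S2 drops to a single bond and C4-C9 drops to a single bond. At the saddle point the reacting atoms form a ring of five atoms, and the shape there is exo, with the methyl group as the reference. The product holds a new uncharged ring of S2, O3, C9, C4 and C5, with stereocentres at C5, C4 and C9 bearing the isopropyl group, the methyl group and the furan ring respectively. The two barriers told here count from the separated molecules; in this class two molecules meet at the saddle point; all at B3LYP-D3(BJ)/def2-SVP, geometries and harmonic frequencies too, as ideal gases at 298.15 K and 1 atm each. To reach a free energy of activation the electronic barrier is corrected for zero-point energy, for thermal enthalpy and, through minus the temperature times its change, for entropy. This step's barrier goes from 4.2 kcal/mol in electronic energy to 19.7 kcal/mol in free energy: by +15.5 kcal/mol. Taken alone the entropy term amounts to +14.7 kcal/mol; joining two freely moving molecules into one unit at the saddle point trades translation and rotation for vibration. 491 steps counted for the class: a median correction of +14.9 kcal/mol, four in five between +14.0 kcal/mol and +15.8 kcal/mol; this step's correction lies inside that range. Adding 14.9 kcal/mol to the electronic barrier of each of these steps gave the one in free energy to within 0.9 kcal/mol in at least four cases in five: the margin to keep. For this step the sum is 19.1 kcal/mol, the computed barrier 19.7 kcal/mol: a gap of 0.6 kcal/mol, inside the margin. Oxidised sulfur needs a larger basis than def2-SVP. This step's electronic barrier is better taken from ωB97M-V/def2-TZVP, which on the same geometries gives 15.2 kcal/mol.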